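The question is how high the barrier of the step `COC(=O)[N-:4][N+:3](C)=[CH2:1].CO/[CH:8]=[CH:7]/C>>COC(=O)[N:4]1[N:3](C)[CH2:1][C@@H:8](OC)[C@@H:7]1C` stands, how long the two forming bonds are at the transition state, and where on the path that state lies.

The forecaster saw the structures, the bonds that change, the level and the medium, and it saw no number of the calculation. The step drawn here, read from left to right, is a 1,3-dipolar cycloaddition of an azomethine imine to an alkene. Partner A is `[CH2:1]=[N+:3](C)[N-:4]C(=O)OC`, which bears C1, N3 and N4, and partner B is `C/[CH:7]=[CH:8]/OC`, which bears C7 and C8. C1 is the methylene carbon of partner A, N3 carries a methyl group, and N4 carries the ester group. On partner B, C8 carries the methoxy group and C7 the methyl group. Two bonds form, C1-C8 and N4-C7. The product is a five-membered ring.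

The forecaster reasoned that partner B would be nucleophilic at C7. It reasoned that partner A would be electrophilic at C1 and nucleophilic at N4. The forecaster concluded that pairing C7 with N4 and C8 with C1 would engage neither partner in a strongly polarised sense. It inferred that a highly asynchronous transition state should be unlikely, and that both bonds should be formed to a comparable extent. The methoxy group should stabilise some positive character at C8 as C1 approaches. The forecaster expected C1-C8 to be a bit shorter than N4-C7 for that reason. The ester group would pull electron density from N4 and slow its attack, and that should raise the barrier. The mismatched pairing was thought to push the barrier up as well. The forecaster concluded that the transition state would lie near the middle of the path.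

For C1-C8, the computed path ends with a C1-C8 distance of 1.53 Å at the product end of the path, and the saddle point shows a C1-C8 distance of 2.11 Å at the transition state. The forecast of 2.20 Å for C1-C8 is 0.09 Å longer than the calculated value and counts as a hit. The partner bond N4-C7 ends the path with an N4-C7 distance of 1.47 Å at the product end of the path, and the saddle point shows an N4-C7 distance of 2.27 Å at the transition state. The forecast of 2.32 Å for N4-C7 is 0.05 Å longer than the calculated value and counts as a hit.

The next matter is the position of the saddle point on the path. The bond orders are of Wiberg's kind, in the IAO basis, at B3LYP-D3(BJ)/def2-SVP. In these terms the optimised structure has a C1-C8 bond order of 0.43 at the transition state and an N4-C7 bond order of 0.30. Two further bonds appear there with a C1-N3 bond order of 1.32 and a C8-C7 bond order of 1.42. Set against the two ends of the path, C1-C8 stands at 44% of its change in bond order, and N4-C7 stands at 31% of its change in bond order. On average the two forming bonds stand at 38% of their change in bond order, and the calculation assigns a synchronicity of 0.82 at the transition state. Along the path the bonds change in one stage. As to the place of the saddle point, the blind forecast that the transition state would be central does not hold: the saddle point is early.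

Now to the energy of the step: here the level is PBE0-D3(BJ)/def2-TZVP//B3LYP-D3(BJ)/def2-SVP in the gas phase, energies are told in free energy (low modes after Grimme, 1 M) and a barrier is measured from the complex of the two partners, save where something else is named. The transition state computed for this step is the endo one. Endo and exo go by the alkene's methyl group here, and not by its ether group. One question here is what the two partners pay to reach the saddle point. The electronic distortion energy of partner A at B3LYP-D3(BJ)/def2-SVP in the gas phase, 20.7 kcal/mol, is larger than that of partner B, 12.4 kcal/mol.

The height of the step comes next. Level after level on the same structures (the saddle point and the minima on both sides, from B3LYP-D3(BJ)/def2-SVP), the barrier in free energy (low modes after Grimme, 1 M) above the complex of the two partners in the gas phase reads 20.3 kcal/mol at B3LYP-D3(BJ)/def2-SVP, 19.7 kcal/mol at B3LYP-D3(BJ)/6-31G(d), 22.6 kcal/mol at M06-2X/6-311+G(d,p), 24.4 kcal/mol at M06-2X/def2-TZVP and 20.3 kcal/mol at PBE0-D3(BJ)/def2-TZVP. The blind forecast of 24.0 kcal/mol for the barrier in free energy (low modes after Grimme, 1 M) above the complex of the two partners at PBE0-D3(BJ)/def2-TZVP//B3LYP-D3(BJ)/def2-SVP in the gas phase lies 3.7 kcal/mol over the calculated value.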